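The forecaster thought first of the drawing itself, of what stands on each side of the arrow. The step as drawn is `COc1cc[n:2]cc1.C1CC1[CH2:1][Cl:4]>>COc1cc[n+:2]([CH2:1]C2CC2)cc1.[Cl-:4]`. The step drawn here, read from left to right, is a Menshutkin-type alkylation of an azine at nitrogen by an alkyl halide. Partner A is `COc1cc[n:2]cc1`, which bears N2, and partner B is `[Cl:4][CH2:1]C1CC1`, which bears C1 and Cl4. Partner A has a six-membered ring with a methoxy group on the carbon across from its nitrogen. Partner B has a three-membered carbon ring joined to a methylene group that carries chlorine. N2 is that nitrogen, C1 is that methylene carbon and Cl4 is its chlorine. In this step N2-C1 forms and C1-Cl4 breaks.

The forecaster reasoned that the methoxy group should push electron density onto N2 and make that nitrogen a better nucleophile. It reasoned that C1 should be easy to reach as a primary carbon. The forecaster thought the three-membered ring should help as well by donating into the positive character developing at C1. Chloride was thought to be an ordinary leaving group. Against these helps the forecaster argued that the nucleophile would still be only moderate and that C1-Cl4 would have to be largely broken. The forecaster concluded that the two helps would take only a small part off the climb. For the saddle point the forecaster pictured both partial bonds stretched beyond their normal lengths. It expected the breaking bond to be lengthened by roughly the same fraction as the forming bond would be shortened. The forecaster concluded that charge would be only partly developed there and that the transition state would be central.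

The calculation can be followed item by item, with the geometry taken up ahead of the energies. The path runs in one stage. Partner B enters the path with a C1-Cl4 distance of 1.85 Å at the reactant end of the path. The optimised saddle point has a C1-Cl4 distance of 2.40 Å at the transition state. The forecast of 2.35 Å for C1-Cl4 is 0.05 Å shorter than the calculated value and counts as a hit.

The bond to nitrogen is the next question. The product carries an N2-C1 distance of 1.49 Å at the product end of the path, and the saddle point has an N2-C1 distance of 2.36 Å at the transition state. The forecast of 2.10 Å for N2-C1 is 0.26 Å shorter than the calculated value.

Lengths alone leave open how much of each bond survives or exists at this point, and bond orders speak to that. The charges are IAO charges and the bond orders are of Wiberg's kind, in the IAO basis. The computed structure has N2-C1 with a bond order of 0.21 at the transition state and C1-Cl4 with a bond order of 0.42. On the scale of each bond's own change, N2-C1 has covered 23% of the way to its product bond order, and C1-Cl4 has covered 55% of the way to its product bond order. By this measure the breaking bond is further along than the forming bond, whereas the forecaster had expected the two to change by roughly the same fraction. Over both bonds, the two forming and breaking bonds have made 39% of their change in bond order on average, and the calculation assigns a synchronicity of 0.58 at the transition state. The blind forecast that the transition state would be central does not hold: this is an early transition state.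

Next come the charges. Between the partners, partner A has given up 0.17 e of charge at the transition state, and partner B has taken up 0.17 e of charge at the transition state. For the chlorine the calculation sets Cl4 with a charge of -0.20 e at the reactant end of the path beside Cl4 with a charge of -0.68 e at the transition state.

The energies remain. Energies are given in electronic energy at B3LYP-D3(BJ)/ma-def2-SVP (with p functions on hydrogen) in a conductor-like polarizable continuum model of acetonitrile, unless something else is named, and a barrier is counted from the separated molecules; the geometries were optimised in that medium too. The frontier orbitals of the separate partners place the HOMO of partner A at -7.1 eV and the LUMO of partner B at 0.0 eV. The gap from the HOMO of partner A to the LUMO of partner B, 7.1 eV, and the gap from the HOMO of partner B to the LUMO of partner A, 7.1 eV, are about the same.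

Bending the two molecules into their saddle-point shapes has its price, and here the electronic distortion energy of partner B at B3LYP-D3(BJ)/ma-def2-SVP (with p functions on hydrogen) in a conductor-like polarizable continuum model of acetonitrile, 16.2 kcal/mol, is larger than that of partner A, 0.2 kcal/mol. Set against that price, the calculation has an electronic interaction energy of -6.5 kcal/mol between the two distorted partners at the transition state at B3LYP-D3(BJ)/ma-def2-SVP (with p functions on hydrogen) in a conductor-like polarizable continuum model of acetonitrile. For the step as a whole it finds a reaction energy in electronic energy between the separate, relaxed molecules of the two sides at B3LYP-D3(BJ)/ma-def2-SVP (with p functions on hydrogen) in a conductor-like polarizable continuum model of acetonitrile that comes to -24.8 kcal/mol. The climb itself comes out as a barrier of 9.8 kcal/mol in electronic energy above the separated molecules at B3LYP-D3(BJ)/ma-def2-SVP (with p functions on hydrogen) in a conductor-like polarizable continuum model of acetonitrile. The blind forecast of 23.0 kcal/mol for the barrier in electronic energy above the separated molecules at B3LYP-D3(BJ)/ma-def2-SVP (with p functions on hydrogen) in a conductor-like polarizable continuum model of acetonitrile lies 13.2 kcal/mol over the calculated value. With the geometries unchanged, a better level, ωB97M-V/def2-TZVP, gives this step a barrier of 17.9 kcal/mol and a reaction energy of -14.7 kcal/mol.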